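In `C[S:7](C)=O.C1CC1[C:6](=[O:8])[O:1][OH:2]>>C[S:7](C)(=O)=[O:2].C1CC1[C:6]([OH:8])=[O:1]` two bonds have to form and two have to break: S7-O2 and H2-O8 form, O2-H2 and O2-O1 break. As drawn, from left to right, this step is an oxidation of a sulfoxide to a sulfone by a peracid. Take the partners one at a time, and read them with me. The sulfoxide `C[S:7](C)=O` has two methyl groups and one oxygen on S7. The peracid `C1CC1[C:6](=[O:8])[O:1][OH:2]` carries a ring of three carbons. That ring stands on C6. C6 holds O8 by a double bond and O1 by a single bond, and from O1 the chain runs on to O2, which holds H2.

Now do the same on the other side of the arrow. In `C[S:7](C)(=O)=[O:2]` S7 carries two oxygens, and O2 is one of them. In `C1CC1[C:6]([OH:8])=[O:1]` the former H2 stands on O8, and C6 holds O1 by a double bond. So O2 has to leave O1 and end up on S7, and H2 has to leave O2 and end up on O8. Around C6 the drawing changes as well: O1-C6 rises to a double bond and C6-O8 drops to a single bond. You can count it off on O2: it starts with two neighbours, O1 and H2, and ends with one, S7.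

Two conventions for everything that comes next. Energies are given in electronic energy at B3LYP-D3(BJ)/def2-SVP in the gas phase, unless something else is named, and a barrier is counted from the complex of the two partners. Bond orders are Wiberg bond orders in the IAO basis.

Keep your eye on O2 and H2: at 5% of the stretch of the path in which the bonds change the electronic energy at B3LYP-D3(BJ)/def2-SVP in the gas phase is 7.0 kcal/mol above the complex of the two partners, with S7-O2 at 2.42 Å (bond order 0.08), H2-O8 at 1.74 Å (0.10), O2-H2 at 0.99 Å (0.74), O2-O1 at 1.47 Å (0.89).

Where does the transition state lie? The transition state comes at 43% of the stretch of the path in which the bonds change. And how far have the bond changes come by then? Judged by how far the bond changes have come at the transition state, 25% on average (under 40% early, over 60% late), the transition state is early; the per cent of the stretch says where it lies on the way, which is another measure. How high is the climb to that point? You get a barrier of 13.4 kcal/mol in electronic energy above the complex of the two partners at B3LYP-D3(BJ)/def2-SVP in the gas phase. Beside it stands a barrier of 22.1 kcal/mol in electronic energy above the complex of the two partners at ωB97M-V/def2-TZVP//B3LYP-D3(BJ)/def2-SVP in the gas phase.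

The path has a single stage. Do the bonds change together or one after the other? Along the path O2-O1 changes before S7-O2, and along the path S7-O2 changes before H2-O8. Which is further along at the transition state, O2-O1 or S7-O2? O2-O1 is further along than S7-O2 at the transition state. And the two bonds at H2? Along the path H2-O8 and O2-H2 change together.

Now return to O2, with S7-O2 and O2-O1 in view: at 49% of the stretch of the path in which the bonds change the electronic energy at B3LYP-D3(BJ)/def2-SVP in the gas phase is 13.1 kcal/mol above the complex of the two partners, with S7-O2 at 2.03 Å (bond order 0.41), H2-O8 at 1.63 Å (0.16), O2-H2 at 1.02 Å (0.70), O2-O1 at 1.88 Å (0.43). The point at 49% of that stretch is not the path's end: its energy stands 78.9 kcal/mol above the minimum at the product end of the path. The calculation gives a reaction energy of -65.8 kcal/mol in electronic energy between the minima at the two ends of the path at B3LYP-D3(BJ)/def2-SVP in the gas phase. The def2-SVP basis is too small for the bonds of oxidised sulfur. On the same geometries the more reliable ωB97M-V/def2-TZVP gives this step a reaction energy of -79.9 kcal/mol.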